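`c1csc([C:5]#[N+:3][O-:2])c1.O=C/[CH:1]=[CH:9]/c1ccco1`

We start with what hangs on the atoms that react. On one partner, C5 carries a thiophene ring, attached through the ring carbon next to sulfur, and C5 continues into the chain to N3 and O2, with a formal positive charge on N3 and a formal negative charge on O2. On the other partner, C9 and C1 share a double bond; C9 carries a furan ring, attached through the ring carbon next to oxygen, and C1 carries an aldehyde group. The aldehyde group and the furan ring are drawn trans across C9-C1. The step as drawn is `c1csc([C:5]#[N+:3][O-:2])c1.O=C/[CH:1]=[CH:9]/c1ccco1>>O=C[C@H:1]1[O:2][N:3]=[C:5](c2cccs2)[C@@H:9]1c1ccco1`.

As drawn, from left to right, this step is a 1,3-dipolar cycloaddition of a nitrile oxide to an alkene.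

Comparing the two sides, we see two bonds form, C5-C9 and O2-C1, and a ring of five atoms closes: C1, O2, N3, C5, C9. C9-C1 drops to a single bond. C5-N3 is drawn triple on the left and double on the right. The thiophene ring stays on C5, the furan ring on C9 and the aldehyde group on C1, all three outside the new ring.

For the energies to come, unless the sentence names something else, read every energy as electronic energy at B3LYP-D3(BJ)/def2-SVP in the gas phase and every barrier as measured from the complex of the two partners. By bond order is meant the Wiberg bond order in the IAO basis, by charge the IAO charge.

Two distances are the ones for us to watch along the path, C5-C9 and O2-C1. 25% of the way along the stretch of the path in which the bonds change, the electronic energy at B3LYP-D3(BJ)/def2-SVP in the gas phase lies 15.8 kcal/mol above the complex of the two partners; C5-C9 measures 2.26 Å (bond order 0.19), O2-C1 measures 2.34 Å (0.14).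

Where on the path does the transition state lie? 39% of the stretch of the path in which the bonds change lies before the transition state.

How high does it stand? The calculation gives a barrier of 17.8 kcal/mol at B3LYP-D3(BJ)/def2-SVP in the gas phase, in electronic energy, above the complex of the two partners. Beside it stands a barrier of 18.0 kcal/mol at ωB97M-V/def2-TZVP//B3LYP-D3(BJ)/def2-SVP in the gas phase, in electronic energy, above the complex of the two partners.

How far have the bond changes come at that point? Judged by how far the bond changes have come at the transition state, 33% on average (under 40% early, over 60% late), the transition state is early; the per cent of the stretch says where it lies on the way, which is another measure. The path runs in one stage.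

Beyond the transition state, C5-C9 and O2-C1 are again the bonds for us to look at. 73% of the way along the stretch of the path in which the bonds change, the electronic energy at B3LYP-D3(BJ)/def2-SVP in the gas phase lies 3.8 kcal/mol above the complex of the two partners; C5-C9 measures 1.66 Å (bond order 0.82), O2-C1 measures 1.91 Å (0.61). At 73% of that stretch the path is not yet at its end: the energy there lies 27.6 kcal/mol above the minimum at the product end of the path. The step as a whole has a reaction energy of -23.8 kcal/mol at B3LYP-D3(BJ)/def2-SVP in the gas phase, in electronic energy, between the minima at the two ends of the path. This step's reaction energy is better taken from ωB97M-V/def2-TZVP, which on the same geometries gives -37.2 kcal/mol.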